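`[CH2:3]=[NH+:7][CH2-:8].COC[CH:4]=[C:5](C)C`

Notes on this one, for later. The first partner is a chain of three atoms. C3 is a methylene end, double-bonded to N7. N7 carries one hydrogen and the plus charge and sits in the middle of the chain. C8 is the other methylene end and carries the minus charge. The second partner is an alkene, C4=C5. C4 has one hydrogen and the methoxymethyl group, and C5 has two methyl groups and no hydrogen. As drawn:

`[CH2:3]=[NH+:7][CH2-:8].COC[CH:4]=[C:5](C)C>>COC[C@@H:4]1[CH2:3][NH:7][CH2:8][C:5]1(C)C`

As drawn, from left to right, this step is a 1,3-dipolar cycloaddition of an azomethine ylide to an alkene.

Reading the drawing: C3 and C8 are the two ends of the chain, and each end picks up one alkene carbon. C3-C4 forms, so C3 ends up on the carbon with the methoxymethyl group. C8-C5 forms, so C8 ends up on the carbon with the two methyl groups. C3-N7 drops to a single bond, and C4-C5 drops to a single bond. The product is a ring of five atoms with one nitrogen in it, and the methoxymethyl group and both methyl groups stay outside that ring as substituents.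

Conventions for what comes next: energies are given in electronic energy at B3LYP-D3(BJ)/def2-SVP in the gas phase and a barrier is counted from the complex of the two partners, unless something else is named. Also, bond orders are Wiberg bond orders in the IAO basis and charges are IAO charges.

Now follow the path, with an eye on the pairs C3 and C4, C8 and C5. 1% into the stretch of the path in which the bonds change, the electronic energy at B3LYP-D3(BJ)/def2-SVP in the gas phase stands at 6.7 kcal/mol above the complex of the two partners; C3-C4 is 2.89 Å long (bond order 0.05), C8-C5 is 2.91 Å long (0.05).

Where on this stretch does the transition state lie? The transition state comes at 37% of the stretch of the path in which the bonds change.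

How far have the two forming bonds come there? The two forming bonds have made 24% of their change in bond order at the transition state, on average: by that measure (under 40% early, over 60% late) it is early; where it lies on the way, in per cent of the stretch, is another measure.

And how high is it? The climb comes out as a 10.4 kcal/mol barrier at B3LYP-D3(BJ)/def2-SVP in the gas phase, in electronic energy, above the complex of the two partners. Beside it stands an 11.3 kcal/mol barrier at ωB97M-V/def2-TZVP//B3LYP-D3(BJ)/def2-SVP in the gas phase, in electronic energy, above the complex of the two partners. The transition state is endo, with methoxymethyl as the reference group, and its reacting atoms form a ring of five.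

Which of the two new bonds, C8-C5 or C3-C4, has come further at the transition state? At the transition state, C8-C5 and C3-C4 are about equally far along.

And over the whole stretch, do they change together or one after the other? Along the path C8-C5 and C3-C4 change together.

Where does each one reach the midpoint of its change? C3-C4 reaches half of its change at 56% of the stretch of the path in which the bonds change, and C8-C5 reaches half of its change at 55% of that stretch.

The path runs in one stage.

Back to the same pairs, C3 and C4, C8 and C5. 77% into the stretch of the path in which the bonds change, the electronic energy at B3LYP-D3(BJ)/def2-SVP in the gas phase stands at 13.1 kcal/mol below the complex of the two partners; C3-C4 is 2.00 Å long (bond order 0.76), C8-C5 is 1.98 Å long (0.75).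

The path goes on beyond the point at 77% of that stretch: the energy there is still 39.2 kcal/mol above the minimum at the product end of the path.

The calculation puts the step at a -52.3 kcal/mol reaction energy at B3LYP-D3(BJ)/def2-SVP in the gas phase, in electronic energy, between the minima at the two ends of the path. For steps of this kind the more reliable ωB97M-V/def2-TZVP puts the reaction energy about 9 kcal/mol lower than B3LYP-D3(BJ)/def2-SVP does, which would make it about -61 kcal/mol for this step.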